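Question: in the step `C[C:2]([O:6][C:8](=[O:9])N[C@](c1cc2c(cc1)N(C(CO[C@H]2c1cc(Cl)ccc1)=O)C)(c1cncn1C)c1ccc(Cl)cc1)([CH3:7])C>>c12ccc([C@](c3n(cnc3)C)(N[C:8]([OH:9])=[O:6])c3ccc(cc3)Cl)cc1[C@H](c1cc(ccc1)Cl)OCC(=O)N2C.[C:2](C)(=[CH2:7])C`, which bonds change, what does the transition state look like, and how high is the barrier?

C8 is the carbonyl carbon of the carbamate: it carries the doubly bonded O9, the singly bonded O6 and a nitrogen with one hydrogen. That nitrogen stands on a carbon that also bears a chlorophenyl ring and a methylated imidazole ring. O6 joins C8 to C2, a carbon with three methyl groups, and C7 is one of these. H7 is one of the three hydrogens on C7.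

The reaction is a loss of isobutene from a tert-butyl carbamate.

One bond forms, O9-H7, and two break, O6-C2 and C7-H7. C8-O9 drops to a single bond, C8-O6 becomes double, and C2-C7 turns into a double bond. In the products, the former H7 is bonded to O9, and C2 and C7 share the double bond of isobutene.

How far is O6-C2 stretched at the transition state, and where does H7 stand between C7 and O9? In the calculation, the two bonds that break show O6-C2 at 1.47 Å at the reactant end of the path and a C7-H7 distance of 1.09 Å at the path's start. The new bond has O9-H7 of length 0.98 Å at the path's end. Between these two pictures, the optimised structure has 1.42 Å for O9-H7 and 2.20 Å for O6-C2 and 1.25 Å for C7-H7 at the saddle point.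

How much bonding remains in that structure? Here, GFN2-xTB supplied the bond orders, of Wiberg's kind. The bond that forms and the two that break have O9-H7 with a bond order of 0.27 at the saddle, O6-C2 with a bond order of 0.20 and C7-H7 with a bond order of 0.55. The three bonds that change between single and double show C8-O9 with a bond order of 1.37, C8-O6 with a bond order of 1.42 and C2-C7 with a bond order of 1.36.

How high is the step? For this answer, the measure is gas-phase free energy (298 K and 1 atm, low modes after Grimme), from the path's first minimum. The neural network potential OrbMol v2 gave both geometries and energies. The potential imitates ωB97M-V in def2-TZVPD. Electronic energies were corrected by a small network taught on like steps at the potential's target DFT level. The step requires a barrier of 37.0 kcal/mol. Its balance is an energy of reaction of 8.5 kcal/mol between the path's two minima, the products lying together as one complex. One starting conformer lies behind the barrier. The thermal terms stem from the uncorrected potential.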